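Read the reacting atoms off the step as drawn, `[CH:1]#[N+:9][CH2-:5].CC(=O)N[C:8](C)=[CH2:4]>>CC(=O)N[C@@:8]1(C)[CH:1]=[N:9][CH2:5][CH2:4]1`, and begin with the groups they carry.

What sits on the ends of the first molecule? In `[CH:1]#[N+:9][CH2-:5]` the chain runs C1, N9, C5, and hydrogen is all that its two carbon ends bear. C1 holds one hydrogen and is joined to N9 by a triple bond as drawn. C5 holds two hydrogens and the formal negative charge, and N9 between them holds the formal positive charge. No other group stands on this chain.

What sits on the second molecule? In `CC(=O)N[C:8](C)=[CH2:4]` the double bond joins C4 and C8, and its two ends differ. C4 is a methylene end with two hydrogens and no other group. C8 bears a methyl group and the nitrogen of an acetamide group. That nitrogen keeps one hydrogen and carries the acetyl group, so a carbonyl carbon stands next to the nitrogen, two bonds from C8. The molecule is an enamide.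

The step drawn here, read from left to right, is a 1,3-dipolar cycloaddition of a nitrile ylide to an alkene.

Which atoms meet? Two bonds form. C1-C8 forms, a new bond from the end of the chain with one hydrogen to the alkene carbon with the methyl and acetamide groups. C5-C4 forms, a new bond from the end of the chain with two hydrogens to the methylene end. C8-C4 drops to a single bond. No bond is drawn as breaking, and no atom leaves: every atom on the left is found again on the right.

What does the product look like? The product `CC(=O)N[C@@:8]1(C)[CH:1]=[N:9][CH2:5][CH2:4]1` holds a five-membered ring of four carbons and one nitrogen, and it bears no formal charges. In that structure C1 keeps its hydrogen and has a double bond to N9, while C5 and C4 are methylene groups. C8 now carries four different neighbours: the methyl group, the acetamide nitrogen, C1 and C4. It is drawn with one configuration. The acetamide group itself stays as it was, on C8, next to C1.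

Energies are electronic, at B3LYP-D3(BJ)/def2-SVP in the gas phase, counted from the complex of the two partners; how far a bond has come means the share made of its change in Wiberg bond order between the path's two ends. The barrier comes to 15.4 kcal/mol, the reaction energy to -57.3 kcal/mol. The saddle point in numbers: C1-C8 2.48 Å (bond order 0.22) and C5-C4 2.31 Å (bond order 0.30). On the mean the two forming bonds have come 26% of their way at the saddle point; the 166 steps of its class computed alike show a median of 23%, eight of ten between 17% and 27%: this step lies at the upper edge of that span. Halved at the median of their reaction energies, -61.9 kcal/mol, these steps show a median of 22% at the saddle points of the more downhill half and of 24% in the other half: in this class the bonds have come less far at the saddle points of the more downhill steps; this step is of the less downhill half. Three classes computed alike, in the order of their median reaction energies, each with that median and with the median of how far the bonds have come at its saddle points: this step's class, 166 steps: -61.9 kcal/mol, 23%; a loss of carbon dioxide from a beta-lactone ([2+2] cycloreversion to an alkene), 142 steps: -14.7 kcal/mol, 59%; a [1,5]-sigmatropic hydrogen shift, 508 steps: -3.4 kcal/mol, 49%. For steps of this kind the more reliable ωB97M-V/def2-TZVP puts the reaction energy about 8 kcal/mol lower than B3LYP-D3(BJ)/def2-SVP does, which would make it about -65 kcal/mol for this step. At ωB97M-V/def2-TZVP the median reaction energy for this step's class would be about -70 kcal/mol in place of -61.9 kcal/mol.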